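We have two new bonds to make between the diene `C1CC[CH:9]=[C:1]([CH:3]=[CH2:7])C1` and `c1ccc([CH:8]=[S:6])cc1`: S6 has to bond to one end of the diene, C7 or C9, and C8 has to bond to the other end. Let us write the rest of the bookkeeping on the board. C8-S6 drops to a single bond, C3-C7 and C9-C1 drop to single bonds, and C1-C3 rises to a double bond.

That gives us a fork. C9 belongs to the six-membered ring of the diene, and C7 is the methylene end. One pairing forms C7-C8 and C9-S6, and we call those paths sulfur at more-substituted end. The other pairing forms C9-C8 and C7-S6, and those are sulfur at less-substituted end. Each pairing comes in an exo and an endo form, with phenyl as the reference group. That makes four paths from the same two molecules.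

The exo sulfur at more-substituted end path ends at `[CH:3]1=[C:1]2CCCC[C@H:9]2[S:6][C@H:8](c2ccccc2)[CH2:7]1`, and the endo sulfur at more-substituted end path ends at `[CH:3]1=[C:1]2CCCC[C@@H:9]2[S:6][C@H:8](c2ccccc2)[CH2:7]1`. The exo sulfur at less-substituted end path ends at `[CH:3]1=[C:1]2CCCC[C@@H:9]2[C@@H:8](c2ccccc2)[S:6][CH2:7]1`, and the endo sulfur at less-substituted end path ends at `[CH:3]1=[C:1]2CCCC[C@H:9]2[C@@H:8](c2ccccc2)[S:6][CH2:7]1`. In all four products the new ring holds S6, C8, C7, C3, C1 and C9.

So what do we ask? How far have the new bonds come at each saddle point? How high is each barrier? Does the place of sulfur, or the exo or endo label, go with the barrier? And what differs between the transition states?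

At every transition state the reacting atoms form a ring of six atoms. Before we talk about how far anything has come, we fix our terms: the charges are IAO charges and the bond orders are of Wiberg's kind, in the IAO basis, at B3LYP-D3(BJ)/def2-SVP. The transition state is early in all four paths. With sulfur heading for C9, the optimised structures have C7-C8 at 2.27 Å and C9-S6 at 2.42 Å at the transition state of the exo sulfur at more-substituted end path, and C7-C8 at 2.23 Å and C9-S6 at 2.50 Å at the transition state of the endo sulfur at more-substituted end path. Now sulfur heading for C7: the saddle points have C9-C8 at 2.45 Å and C7-S6 at 2.25 Å at the transition state of the exo sulfur at less-substituted end path, and C9-C8 at 2.41 Å and C7-S6 at 2.30 Å at the transition state of the endo sulfur at less-substituted end path.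

Now we can ask how high each saddle point stands. Energies are given in electronic energy at ωB97M-V/def2-TZVP//B3LYP-D3(BJ)/def2-SVP in the gas phase and a barrier is counted from the separated molecules, unless something else is named. Taking the paths one at a time, the calculation comes to a barrier of 8.6 kcal/mol in electronic energy above the separated molecules at ωB97M-V/def2-TZVP//B3LYP-D3(BJ)/def2-SVP in the gas phase on the exo sulfur at more-substituted end path. The second one we write down has a barrier of 8.5 kcal/mol in electronic energy above the separated molecules at ωB97M-V/def2-TZVP//B3LYP-D3(BJ)/def2-SVP in the gas phase on the exo sulfur at less-substituted end path. Next we have a barrier of 7.0 kcal/mol in electronic energy above the separated molecules at ωB97M-V/def2-TZVP//B3LYP-D3(BJ)/def2-SVP in the gas phase on the endo sulfur at less-substituted end path. The board then shows a barrier of 7.9 kcal/mol in electronic energy above the separated molecules at ωB97M-V/def2-TZVP//B3LYP-D3(BJ)/def2-SVP in the gas phase on the endo sulfur at more-substituted end path.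

Let us put the two endo paths side by side. The barrier in electronic energy above the separated molecules at ωB97M-V/def2-TZVP//B3LYP-D3(BJ)/def2-SVP in the gas phase of the endo sulfur at more-substituted end path and that of the endo sulfur at less-substituted end path lie 0.9 kcal/mol apart, which counts as about the same. On that gap, the endo sulfur at less-substituted end path and the endo sulfur at more-substituted end path lie too close to name a winner. Across the whole fork the calculation spans a range of 1.6 kcal/mol between the lowest and the highest value of the barrier in electronic energy above the separated molecules at ωB97M-V/def2-TZVP//B3LYP-D3(BJ)/def2-SVP in the gas phase in the series.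

Next we pair the paths by the place of sulfur, exo against endo. With sulfur on C7, the barrier in electronic energy above the separated molecules at ωB97M-V/def2-TZVP//B3LYP-D3(BJ)/def2-SVP in the gas phase on the exo sulfur at less-substituted end path, 8.5 kcal/mol, is higher than that on the endo sulfur at less-substituted end path, 7.0 kcal/mol. With sulfur on C9, the barrier in electronic energy above the separated molecules at ωB97M-V/def2-TZVP//B3LYP-D3(BJ)/def2-SVP in the gas phase on the exo sulfur at more-substituted end path, 8.6 kcal/mol, and that on the endo sulfur at more-substituted end path, 7.9 kcal/mol, are about the same. And the two exo paths? The barrier in electronic energy above the separated molecules at ωB97M-V/def2-TZVP//B3LYP-D3(BJ)/def2-SVP in the gas phase on the exo sulfur at less-substituted end path, 8.5 kcal/mol, and that on the exo sulfur at more-substituted end path, 8.6 kcal/mol, are about the same.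

What about the transition states themselves? Which new bond has come further on the paths with sulfur on C7? At the transition state of the exo sulfur at less-substituted end path, C7-S6 is further along than C9-C8, and at the transition state of the endo sulfur at less-substituted end path, C7-S6 is further along than C9-C8. Then the endo case with sulfur on C9: C7-C8 and C9-S6 are about equally far along at the transition state of the endo sulfur at more-substituted end path. Sulfur itself remains: what charge does S6 carry at each saddle point? In rising order of the charge on S6 at the transition state: the endo sulfur at more-substituted end path, -0.10 e; the exo sulfur at more-substituted end path, -0.07 e; the endo sulfur at less-substituted end path, -0.01 e; the exo sulfur at less-substituted end path, 0.02 e.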